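What can be trusted before any calculation? Only the drawing, so start there: `C[N:1]=[N+:6]=[N-:3].COC(=O)O[C:8]1=[CH:5]CCCC1>>COC(=O)O[C@:8]12CCCC[C@H:5]1[N:3]=[N:6][N:1]2C`. On the azide, N1 carries the methyl group, N6 in the middle carries the formal positive charge, and the terminal N3 carries the formal negative charge and no substituent. On the alkene, C8 carries the oxygen of the methyl carbonate group, and C5 carries one hydrogen. That double bond lies in a ring of six carbons.

As drawn, from left to right, this step is a 1,3-dipolar cycloaddition of an azide to an alkene.

The labels say what has to change. Two bonds form, N1-C8 and N3-C5, and N1, N6, N3, C5 and C8 close a ring of five atoms. C8-C5 and N1-N6 each drop to a single bond. What the drawing leaves open is plain enough. How high is the pass between these two ends? Does that height depend on the method that is asked? Where does the path finish?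

A barrier means nothing until we know what it is counted in and from where. The setting, unless another is named: electronic energy, ωB97M-V/def2-TZVP//B3LYP-D3(BJ)/def2-SVP, the gas phase, with a barrier measured from the separated molecules.

How high, then? The calculation arrives at a barrier of 21.0 kcal/mol at ωB97M-V/def2-TZVP//B3LYP-D3(BJ)/def2-SVP in the gas phase, in electronic energy, above the separated molecules.

That is one method, and a sceptic wants to see others on the same structures. On the geometries optimised at B3LYP-D3(BJ)/def2-SVP, the saddle point's and those of the minima on both sides, the barrier in electronic energy above the separated molecules in the gas phase comes to 13.9 kcal/mol at B3LYP-D3(BJ)/def2-SVP, 13.4 kcal/mol at B3LYP-D3(BJ)/6-31G(d), 13.9 kcal/mol at PBE0-D3(BJ)/def2-SVP and 21.0 kcal/mol at ωB97M-V/def2-TZVP.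

How far does each change of method move the number from the one that made the geometries? In electronic energy in the gas phase, the change from B3LYP-D3(BJ)/def2-SVP to B3LYP-D3(BJ)/6-31G(d)//B3LYP-D3(BJ)/def2-SVP moves the barrier, counted from the separated molecules, by 0.5 kcal/mol: the two values count as about the same. Against that same reference, in electronic energy in the gas phase, the change from B3LYP-D3(BJ)/def2-SVP to PBE0-D3(BJ)/def2-SVP//B3LYP-D3(BJ)/def2-SVP moves the barrier, counted from the separated molecules, by 0.0 kcal/mol: the two values count as about the same.

What remains to ask is what surroundings do to the barrier. The barrier, counted from the separated molecules, rises by 2.7 kcal/mol on the way from the gas phase into a conductor-like polarizable continuum model of acetonitrile, at B3LYP-D3(BJ)/def2-SVP, in electronic energy. With the second model of that solvent, the barrier, counted from the separated molecules, rises by 1.5 kcal/mol on the way from the gas phase into the SMD (solvation model based on density) continuum model of acetonitrile, at B3LYP-D3(BJ)/def2-SVP, in electronic energy. Then comes another solvent: the barrier, counted from the separated molecules, rises by 1.6 kcal/mol on the way from the gas phase into a conductor-like polarizable continuum model of toluene, at B3LYP-D3(BJ)/def2-SVP, in electronic energy. In its second model, the barrier, counted from the separated molecules, moves by 0.5 kcal/mol on the way from the gas phase into the SMD (solvation model based on density) continuum model of toluene, at B3LYP-D3(BJ)/def2-SVP, in electronic energy: the two values count as about the same.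

Where does the step lead? It leads to the bicyclic product `COC(=O)O[C@]12CCCC[C@H]1N=NN2C`, and the last thing to know is how its energy compares with the start.

The path ends with a -29.1 kcal/mol reaction energy at ωB97M-V/def2-TZVP//B3LYP-D3(BJ)/def2-SVP in the gas phase, in electronic energy, between the minima at the two ends of the path. The step shows a -22.9 kcal/mol reaction energy at B3LYP-D3(BJ)/def2-SVP in the gas phase, in electronic energy, between the minima at the two ends of the path.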